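At the reactant end of the path two separate molecules lie side by side: `CC(=O)[C:3]#[N+:9][O-:6]`, in which C3 carries an acetyl group and is joined through N9 to the terminal oxygen O6, and `COC(=O)[CH:1]=[CH2:7]`, in which C1 bears the methyl ester group and C7 is the unsubstituted methylene end of the alkene. The product, `COC(=O)[C@@H:1]1[O:6][N:9]=[C:3](C(C)=O)[CH2:7]1`, is a ring of five atoms as drawn, made up of C1, O6, N9, C3 and C7. Reading reactants against product, two bonds form: C3-C7 is a new bond between the acetyl-bearing carbon and the methylene end, and O6-C1 is a new bond between the oxygen and the ester-bearing carbon. In the drawn structures C7-C1 drops to a single bond, and the triple bond C3-N9 becomes a double bond. The reacting atoms at the transition state form a ring of five atoms.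

The drawn structures leave several things open. Where on the path does the energy reach its top, and how high is that top? How long are the two new bonds there? Do the two new bonds change together or one after the other?

Two conventions are needed for what comes next. For the energies, what follows is electronic energy at B3LYP-D3(BJ)/def2-SVP in the gas phase wherever nothing else is named, with each barrier counted from the complex of the two partners. For the bonding, bond orders are Wiberg bond orders in the IAO basis and charges are IAO charges.

The place to look at is the region of the energy maximum, and the things to look at there are the two contacts that close the ring. In the computed path, at 26% of the stretch of the path in which the bonds change the electronic energy at B3LYP-D3(BJ)/def2-SVP in the gas phase is 12.7 kcal/mol above the complex of the two partners, with C3-C7 at 2.18 Å (bond order 0.27), O6-C1 at 2.58 Å (0.13). The height of the climb can be quoted at two levels. The optimised saddle point corresponds to a barrier of 12.7 kcal/mol in electronic energy above the complex of the two partners at B3LYP-D3(BJ)/def2-SVP in the gas phase. A single-point refinement on the same geometry yields a barrier of 14.9 kcal/mol in electronic energy above the complex of the two partners at ωB97M-V/def2-TZVP//B3LYP-D3(BJ)/def2-SVP in the gas phase.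

Beyond the maximum the matter of interest is how the carbon-carbon contact and the oxygen-carbon contact each stand near the middle of the stretch, and what the energy is there. The calculation finds that at 51% of the stretch of the path in which the bonds change the electronic energy at B3LYP-D3(BJ)/def2-SVP in the gas phase is 4.1 kcal/mol above the complex of the two partners, with C3-C7 at 1.79 Å (bond order 0.70), O6-C1 at 2.35 Å (0.36).

What remains is the question of sequence between the two ring-closing bonds, which a bond-order analysis over the whole path addresses directly: along the path O6-C1 lags behind C3-C7.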